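The bonds at stake in `N#CC[C:2]#[C:4][CH2:1][S:5][CH:9]=[CH2:8]>>N#CC[C:2]([CH2:8][CH:9]=[S:5])=[C:4]=[CH2:1]` are C8-C2, which forms, and S5-C1, which breaks. As drawn, from left to right, this step is a propargyl Claisen-type [3,3]-sigmatropic rearrangement to an allene. I trace the atoms. S5 is bonded to C1 and C9. C9 carries a double bond to C8. C1 is joined to C4, and C4 is triple-bonded to C2. The chain runs C8, C9, S5, C1, C4, C2. C8 and C2 are its two ends, and C8-C2 joins them. At the transition state the reacting atoms form a ring of six atoms. I commit to the drawn changes now. C9-S5 rises to a double bond. C8-C9 drops to a single bond. C1-C4 rises to a double bond. C4-C2 is drawn triple on the left and double on the right.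

Three questions stay open. How high is the saddle point? Which kind of energy do I quote? From which point do I count? I take them in turn.

I need a convention before any number: unless the sentence names something else, read every energy as electronic energy at ωB97M-V/def2-TZVP on geometries from B3LYP-D3(BJ)/def2-SVP in the gas phase and every barrier as measured from the reactant at its lowest located minimum. On that footing the calculation gives a 26.7 kcal/mol barrier in electronic energy above the reactant at its lowest located minimum at ωB97M-V/def2-TZVP//B3LYP-D3(BJ)/def2-SVP in the gas phase. That is my baseline.

Now I walk through the kinds of energy. With zero-point energy, the climb stands at a 26.2 kcal/mol barrier in electronic energy with zero-point energy above the reactant at its lowest located minimum at ωB97M-V/def2-TZVP//B3LYP-D3(BJ)/def2-SVP in the gas phase. At B3LYP-D3(BJ)/def2-SVP in the gas phase, electronic energy with zero-point energy in place of electronic energy moves the barrier, counted from the reactant at its lowest located minimum, by 0.5 kcal/mol: the two values count as about the same. For enthalpy I note a 25.4 kcal/mol barrier in enthalpy above the reactant at its lowest located minimum at ωB97M-V/def2-TZVP//B3LYP-D3(BJ)/def2-SVP in the gas phase. At B3LYP-D3(BJ)/def2-SVP in the gas phase, enthalpy in place of electronic energy lowers the barrier, counted from the reactant at its lowest located minimum, by 1.3 kcal/mol. With harmonic modes, free energy yields a 28.6 kcal/mol barrier in free energy (harmonic, 1 atm) above the reactant at its lowest located minimum at ωB97M-V/def2-TZVP//B3LYP-D3(BJ)/def2-SVP in the gas phase. At B3LYP-D3(BJ)/def2-SVP in the gas phase, free energy (harmonic, 1 atm) in place of electronic energy raises the barrier, counted from the reactant at its lowest located minimum, by 1.9 kcal/mol. What happens when the low modes are handled after Grimme? I write down a 27.7 kcal/mol barrier in free energy (low modes after Grimme, 1 atm) above the reactant at its lowest located minimum at ωB97M-V/def2-TZVP//B3LYP-D3(BJ)/def2-SVP in the gas phase.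

The standard state remains. A standard state is the reference to which a free energy refers, and for a dissolved species that reference is a fixed concentration of solute in place of a fixed gas pressure. With that reference, the harmonic treatment yields a 28.6 kcal/mol barrier in free energy (harmonic, 1 M) above the reactant at its lowest located minimum at ωB97M-V/def2-TZVP//B3LYP-D3(BJ)/def2-SVP in the gas phase. With low modes after Grimme, I finish this walk on a 27.7 kcal/mol barrier in free energy (low modes after Grimme, 1 M) above the reactant at its lowest located minimum at ωB97M-V/def2-TZVP//B3LYP-D3(BJ)/def2-SVP in the gas phase.

Now the zero of the count. The path has a minimum at its reactant end, and I can start the count there. From that minimum the climb comes out as a 26.6 kcal/mol barrier in electronic energy above the minimum at the reactant end of the path at ωB97M-V/def2-TZVP//B3LYP-D3(BJ)/def2-SVP in the gas phase.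

Where does the step lead? I read a -9.6 kcal/mol reaction energy in electronic energy between the minima at the two ends of the path at B3LYP-D3(BJ)/def2-SVP in the gas phase. The step has a -6.6 kcal/mol reaction energy in electronic energy between the minima at the two ends of the path at ωB97M-V/def2-TZVP//B3LYP-D3(BJ)/def2-SVP in the gas phase.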